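The bonds to make and break carry their atom labels in `Cl[C:6]#[N+:3][O-:1].COC(=O)[C:4]#[C:8]C(C)(C)C>>COC(=O)[c:4]1[o:1][n:3][c:6](Cl)[c:8]1C(C)(C)C`. As drawn, from left to right, this step is a 1,3-dipolar cycloaddition of a nitrile oxide to an alkyne. New on the product side are C6-C8 and O1-C4. Each of the two joins one reactant to the other, so two molecules become one and no atom is lost. No link between two atoms is cut outright, but both triple bonds are gone: C6-N3 drops to a double bond, and C8-C4 drops to a double bond. On the left, `[O-:1][N+:3]#[C:6]Cl` is the nitrile oxide, with chlorine on C6, a triple bond from C6 to N3, and O1 on N3; N3 has a formal plus charge and O1 a formal minus charge. Its partner `COC(=O)[C:4]#[C:8]C(C)(C)C` is an alkyne with a methyl ester group on C4 and a tert-butyl group on C8. On the right, `COC(=O)[c:4]1[o:1][n:3][c:6](Cl)[c:8]1C(C)(C)C` is an isoxazole with no formal charges, a five-membered ring running O1, N3, C6, C8, C4. As drawn, the ester-bearing C4 is bonded to O1, and the tert-butyl-bearing C8 is bonded to the chlorine-bearing C6. The geometries come from B3LYP-D3(BJ)/def2-SVP and stay the same at both levels; by reaction energy is meant the difference between the separate, relaxed molecules of the two sides; the comparison is of electronic energies in the gas phase. From B3LYP/def2-SVP to B3LYP-D3(BJ)/def2-SVP this step's reaction energy goes from -77.9 kcal/mol to -87.3 kcal/mol; the shift is -9.4 kcal/mol. Among the 231 steps counted for this class, shifts run from -8.5 kcal/mol to -5.4 kcal/mol in eight cases of ten, with a median of -7.0 kcal/mol; among those counted, this step lies under that span. Given a further step of the class, its reaction energy at B3LYP/def2-SVP less 7.0 kcal/mol stands for the one at B3LYP-D3(BJ)/def2-SVP, allowing 1.6 kcal/mol, that span's farthest reach from its median; that margin is on the change of level alone. Applied to this step, the rule turns -77.9 kcal/mol into -84.9 kcal/mol (less 7.0 kcal/mol); at B3LYP-D3(BJ)/def2-SVP the calculation gives -87.3 kcal/mol; the two values lie 2.4 kcal/mol apart, outside the margin.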